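On seeing `NC(=O)[CH:3](O)[C-:1]=[NH2+:6]`, the forecaster thought of a singlet carbene with an amino group beside it, whatever the drawn charges on C1 and N6 say. The forecaster reasoned that C1 would hold a filled orbital and an empty one. It reasoned that H3 would cross from C3 with its electron pair into the empty one.

What has to happen can be read off the drawing itself. In `NC(=O)[CH:3](O)[C-:1]=[NH2+:6]>>NC(=O)/[C:3](O)=[CH:1]/[NH2:6]` the bond C3-H3 breaks and the bond C1-H3 forms. C3 carries the hydroxyl group and the amide group, C1 carries N6, and the hydrogen travels between two carbons that are already joined, so the reacting atoms close a ring of three. The product is `N/C=C(\O)C(N)=O`.

How high would the climb be? The forecaster argued that donation from nitrogen should make the empty orbital on C1 harder to reach, so that the barrier would stand above that of a plain alkyl carbene. It reasoned that the hydroxyl group on C3 should ease the departure of H3 as a hydride. The forecaster held that the amide group would help the product side more than the transition state. Its guess for the barrier was expected to balance these pulls.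

Where would the hydrogen sit at the top? The forecaster reasoned that a short hop over a bridge of three centres should leave the two distances to H3 roughly even, and it thought that the forming bond would be the longer one. On those grounds the transition state was expected to be central.

Now the questions can be put to the calculation, geometry before energy. Is this a true saddle point of a moving hydrogen? The calculation gives a single imaginary frequency of 1281i cm-1. Which bonds carry that motion? Here of the stretching of the two forming and breaking bonds in the imaginary mode, C1-H3 makes up 49%, and of the stretching of the two forming and breaking bonds in the imaginary mode, C3-H3 makes up 51%. Where is H3 at that point? The optimised saddle point shows lengths of 1.35 Å for C1-H3 and 1.32 Å for C3-H3 at the transition state. For reference, the calculation gives C3-H3 measuring 1.11 Å at the reactant end of the path and C1-H3 measuring 1.09 Å at the product end of the path.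

Distances alone do not say how much bonding is left, and that calls for a convention: by bond order is meant the Wiberg bond order in the IAO basis, by charge the IAO charge, at B3LYP-D3(BJ)/def2-SVP. With that settled, the calculation gives a bond order of 0.41 for C1-H3 at the transition state and a bond order of 0.45 for C3-H3. The bond changes can also be put as progress: the two forming and breaking bonds have made 46% of their change in bond order on average. What of the bonds on either side of C1? The calculation gives a bond order of 1.35 for N6-C1 and a bond order of 1.36 for C3-C1. Does the path pause anywhere? According to the calculation, along the path the bonds change in one stage.

Only now does the energy come into question, and it needs its own convention: what follows is electronic energy at ωB97M-V/def2-TZVP on geometries from B3LYP-D3(BJ)/def2-SVP in the gas phase wherever nothing else is named, with each barrier counted from the minimum at the reactant end of the path. Does the height depend on the method chosen? According to the calculation, the same saddle point gives a barrier in electronic energy above the minimum at the reactant end of the path in the gas phase of 22.5 kcal/mol at B3LYP-D3(BJ)/def2-SVP, 23.6 kcal/mol at M06-2X/def2-TZVP and 24.1 kcal/mol at ωB97M-V/def2-TZVP. Beyond the saddle point the calculation gives a reaction energy of -40.2 kcal/mol in electronic energy between the minima at the two ends of the path at ωB97M-V/def2-TZVP//B3LYP-D3(BJ)/def2-SVP in the gas phase.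

The guesses can then be taken one at a time. On the height: the blind forecast of 23.0 kcal/mol for the barrier in electronic energy above the minimum at the reactant end of the path at ωB97M-V/def2-TZVP//B3LYP-D3(BJ)/def2-SVP in the gas phase came out 1.1 kcal/mol too low, which counts as a hit. On the place of the saddle point along the path: the blind forecast that the transition state would be central holds: the transition state is central. On the forming bond: the blind forecast of 1.38 Å for C1-H3 at the transition state came out 0.03 Å too long, which counts as a hit. On the breaking bond: the forecast of 1.28 Å for C3-H3 came out 0.04 Å too short, which counts as a hit.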